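Seeing `[H]/N=C/C(C)C/C(C)=C\N` beside `C=C1CC(C)C(N)C1N`, the forecaster thought of an intramolecular ene reaction. The labelled equation is `[H]/[N:1]=[CH:6]/C(C)C/[C:9](=[CH:2]\N)[CH3:8]>>CC1C[C:9](=[CH2:8])[CH:2](N)[CH:6]1[NH2:1]`. As drawn, the carbon-carbon double bond between C9 and C2 carries an amino group on C2 and a methyl group, C8, on C9. At the other end of the chain stands the imine, with carbon C6 and nitrogen N1. C2-C6 forms, and the chain from C9 to C6 makes the product a carbocycle of five atoms. The hydrogen H8 changes its place in the same step: C8-H8 breaks and N1-H8 forms. C9-C2 drops to a single bond, C8-C9 rises to a double bond outside the ring, and C6-N1 drops to a single bond.

The forecaster reasoned that the amino group would push electron density onto C2, the attacking carbon, and that the carbon-carbon bond formation should be helped by this, but the premise is mistaken: in an enamine the amino group enriches the far carbon, here C9. It reasoned that the imine would be a moderately good partner and that its nitrogen should accept the hydrogen at small cost. The forecaster argued that a strong bond from carbon to hydrogen would still have to break in the same step as the new carbon-carbon bond forms. The pairing of the two ends was expected to bring the barrier below that of a plain hydrocarbon ene reaction. For the saddle point the forecaster pictured a fairly synchronous arrangement. The new carbon-carbon contact was expected to be still long, and the hydrogen was expected to be stretched away from C8 yet closer to carbon than to its final place. The forecaster concluded that the transition state would lie midway between the two ends.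

At the saddle point the reacting atoms form a ring of six atoms. The optimised structure has C2-C6 at 2.37 Å at the transition state, against C2-C6 at 1.55 Å at the product end of the path. On this distance, the blind forecast of 2.15 Å for C2-C6 at the transition state came out 0.22 Å too short. The migrating hydrogen starts with C8-H8 at 1.11 Å at the reactant end of the path, and the saddle point shows C8-H8 at 1.54 Å at the transition state. The forecast of 1.38 Å for C8-H8 came out 0.16 Å too short. On the nitrogen side the calculation finds N1-H8 at 1.21 Å. The guess that the hydrogen would still be closer to carbon does not hold.

How far has each bond come? For what follows, the charges are IAO charges and the bond orders are of Wiberg's kind, in the IAO basis, at B3LYP-D3(BJ)/def2-SVP. For the carbon-carbon bond, C2-C6 stands at 29% of its change in bond order at the transition state; for the two bonds to hydrogen, N1-H8 stands at 62% of its change in bond order and C8-H8 stands at 66% of its change in bond order. The saddle point is thus less synchronous than forecast, with the two bonds to hydrogen ahead of the carbon-carbon bond. Over all three, on average the three forming and breaking bonds stand at 52% of their change in bond order. As to the place of the saddle point, the blind forecast that the transition state would be central holds: the saddle point is central.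

The height of the step remains. By convention, the level is M06-2X/def2-TZVP//B3LYP-D3(BJ)/def2-SVP in the gas phase and the energies are given in electronic energy, unless something else is named; a barrier is counted from the minimum at the reactant end of the path. The climb comes out as a barrier in electronic energy above the minimum at the reactant end of the path at M06-2X/def2-TZVP//B3LYP-D3(BJ)/def2-SVP in the gas phase that comes to 48.8 kcal/mol. The blind forecast of 28.0 kcal/mol for the barrier in electronic energy above the minimum at the reactant end of the path at M06-2X/def2-TZVP//B3LYP-D3(BJ)/def2-SVP in the gas phase came out 20.8 kcal/mol too low.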